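The forecaster could see the drawn structures, the list of bonds that change, and the level and medium at which an answer was wanted. It could see nothing of the calculation itself: no energy, no distance, no bond order.

What do the structures say? The reactant `OCCC1C[O:2][CH2:3]1` is a four-membered ring with one oxygen, carrying a hydroxyethyl side chain on the ring carbon opposite O2. The labelled form is `OCCC1C[O:2][CH2:3]1`. C3 is bonded to O2 and bears H3a and H3b. In the step, C3-H3a breaks, C3-H3b breaks, and H3a-H3b forms, so dihydrogen leaves from a single carbon and the three reacting atoms make a ring of three at the transition state. The remaining fragment is drawn as `OCC[C@H]1[C-:3]=[O+:2]C1`, with a formal negative charge on C3 and a formal positive charge on O2. The side chain is drawn the same on both sides.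

How high did the forecaster expect the barrier to be? The forecaster reasoned that two carbon-hydrogen bonds would be given up for one bond between the hydrogens and a divalent carbon of high energy. It thought that a tight three-membered arrangement should overlap poorly. It expected the lone pair on the neighbouring oxygen to ease the cost somewhat, and it expected the four-membered ring to count for little in the mistaken belief that its bonds stay untouched: none breaks, but C3-O2 goes from single to double in the drawings.

Where did it expect the saddle point? The forecaster argued that a step so costly in energy should have a late transition state. It therefore expected the bond between the hydrogens to be largely made, somewhat stretched beyond its final length. It expected the two carbon-hydrogen bonds to be unequally extended, and it pictured the one to H3b as clearly stretched beyond a normal bond with some interaction left.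

What geometry does the calculation give? At the saddle point it finds lengths of 0.99 Å for H3a-H3b and 1.87 Å for C3-H3a and 1.25 Å for C3-H3b at the transition state. For reference, the starting structure has a C3-H3b distance of 1.11 Å at the reactant end of the path, and the freed dihydrogen has an H3a-H3b distance of 0.76 Å at the product end of the path. On the two bonds from carbon, C3-H3b at the transition state, 1.25 Å, is shorter than C3-H3a, 1.87 Å. The calculation also finds that the path runs in one stage, and the saddle point has a single imaginary frequency of 994i cm-1.

How far have the bonds changed there? Here by bond order is meant the Wiberg bond order in the IAO basis, by charge the IAO charge, at B3LYP-D3(BJ)/def2-SVP. By that count, H3a-H3b has covered 36% of the way to its product bond order at the transition state, and C3-H3b has covered 38% of the way to its product bond order. For the third bond, C3-H3a has covered 48% of the way to its product bond order. Over the set, the three forming and breaking bonds have made 41% of their change in bond order on average.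

What does the step cost? In this text what follows is electronic energy at ωB97M-V/def2-TZVP on geometries from B3LYP-D3(BJ)/def2-SVP in the gas phase wherever nothing else is named, with each barrier counted from the minimum at the reactant end of the path. The calculation gives a barrier of 89.5 kcal/mol in electronic energy above the minimum at the reactant end of the path at ωB97M-V/def2-TZVP//B3LYP-D3(BJ)/def2-SVP in the gas phase. Across the step it gives a reaction energy of 70.9 kcal/mol in electronic energy between the minima at the two ends of the path at ωB97M-V/def2-TZVP//B3LYP-D3(BJ)/def2-SVP in the gas phase.

Now the guesses, one at a time. On the height of the climb, the blind forecast of 86.0 kcal/mol for the barrier in electronic energy above the minimum at the reactant end of the path at ωB97M-V/def2-TZVP//B3LYP-D3(BJ)/def2-SVP in the gas phase came out 3.5 kcal/mol too low. On the place of the saddle point, the blind forecast that the transition state would be late does not hold: the saddle point is central. On the new bond, the blind forecast of 0.95 Å for H3a-H3b at the transition state came out 0.04 Å too short, which counts as a hit. On the bond from carbon to H3b, the forecast of 1.45 Å for C3-H3b came out 0.20 Å too long.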